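Notes to self on the shift `[H]/N=[C:5](/N)[C:7](=C)[C:1](C)=[O:3]>>[H]/N=[C:5](/N)[O:3][C:1](C)=[C:7]=C`. Start with what sits where. C5 is the carbon of the amidine group: it carries an imine nitrogen and an amino nitrogen, and in the reactant `[H]/N=[C:5](/N)[C:7](=C)[C:1](C)=[O:3]` its remaining bond goes to C7. C7 also holds a terminal methylene through a double bond and is joined to C1. C1 is the ketone carbon, with a methyl group and the doubly bonded O3. In the product `[H]/N=[C:5](/N)[O:3][C:1](C)=[C:7]=C` the amidine carbon hangs on oxygen. That means C5-O3 forms and C5-C7 breaks. As drawn, C1-C7 rises to a double bond and C1-O3 drops to a single bond, which leaves C7 as the middle carbon of an allene. The reacting atoms C5, C7, C1 and O3 close a ring of four atoms at the transition state.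

What would one say with the structures alone? The forecaster reasoned that a thermal shift through so small a ring should be costly. It reasoned that the two nitrogens on C5 could let the migrating group carry positive charge while the rest would become enolate-like, and it expected this charge separation to bring the cost down. The forecaster thought that the stretching of the old carbon-carbon bond should create that charge separation, so the cleavage was expected to come before the new bond to oxygen. The forecaster judged the product side to be the costlier one, trading a carbonyl and an alkene for an allene and an enol ether, and so it expected a late transition state. It also expected a single passage, without a hidden intermediate on the way.

Now the computed path, from the reactant end. Conventions once: what follows is electronic energy at B3LYP-D3(BJ)/def2-SVP in the gas phase wherever nothing else is named, with each barrier counted from the minimum at the reactant end of the path; charges are IAO charges and bond orders are Wiberg bond orders in the IAO basis.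

The thing to watch is the pair of bonds at C5, the old one to carbon and the new one to oxygen. In the middle of the stretch the two distances can be set side by side: 49% into the stretch of the path in which the bonds change, the electronic energy at B3LYP-D3(BJ)/def2-SVP in the gas phase stands at 72.8 kcal/mol above the minimum at the reactant end of the path; C5-O3 is 2.01 Å long (bond order 0.21), C5-C7 is 2.11 Å long (0.49).

Where is the top? The calculation finds a 78.2 kcal/mol barrier in electronic energy above the minimum at the reactant end of the path at B3LYP-D3(BJ)/def2-SVP in the gas phase. A second functional on the same geometries yields an 81.8 kcal/mol barrier in electronic energy above the minimum at the reactant end of the path at ωB97M-V/def2-TZVP//B3LYP-D3(BJ)/def2-SVP in the gas phase. On the height, the blind forecast of 42.0 kcal/mol for the barrier in electronic energy above the minimum at the reactant end of the path at B3LYP-D3(BJ)/def2-SVP in the gas phase came out 36.2 kcal/mol too low.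

The transition state lies at 61% of the stretch of the path in which the bonds change. As for its position, the blind forecast that the transition state would be late does not hold: judged by how far the bond changes have come, the transition state is central.

Next, look at the product end and at the same two distances from C5 to its partners: 97% into the stretch of the path in which the bonds change, the electronic energy at B3LYP-D3(BJ)/def2-SVP in the gas phase stands at 49.6 kcal/mol above the minimum at the reactant end of the path; C5-O3 is 1.49 Å long (bond order 0.85), C5-C7 is 2.51 Å long (0.02).

Two questions are left, the sequence of the two bonds at C5 and the number of stages. Concerning the sequence, the blind forecast that C5-C7 would change before C5-O3 along the path has the numbers leaning in its favour: the bond orders in the middle of the stretch put C5-C7 ahead, though the lead is not wide enough on every measure for a firm call. The forecast that the path would run in one stage holds: along the path the bonds change in one stage.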